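Note to self: bonds to make and break, by their labels, come straight off the drawing: `C[C:3](=O)[N:7](C)N[C:6](O)=[O:1]>>C[C:3](=O)[O:1][C:6]1(O)N[N:7]1C`. Sorted by what happens to the bonds, this step stands with steps that start from one molecule, from two public data sets, recomputed at one level, in which likewise a carbon-nitrogen bond forms, a carbon-oxygen bond forms, a carbon-nitrogen bond breaks and a carbon-oxygen double bond becomes a single bond. Membership goes by the changing bonds and by which of them share an atom, not by what else the molecule bears; the largest member has 9 non-hydrogen atoms.

For this step: N7-C6 and C3-O1 form, N7-C3 breaks, and C6-O1 drops to a single bond. The reactant is an open chain built on two singly bonded nitrogens, each carrying a carbonyl carbon. N7 bears a methyl group, the acetyl carbon C3 and the unlabelled nitrogen, which has one hydrogen and links on to C6. C3 has, besides N7, a methyl group and a doubly bonded oxygen. C6 is the carbon of a carboxylic acid group: a hydroxyl group, the doubly bonded O1 and the unlabelled nitrogen. Worth remembering: N7 and C6 start with that nitrogen between them, and O1 starts three atoms away from C3 along the chain. At the saddle point N7, C6, O1 and C3 make up a ring of four atoms. New in the product is a three-membered ring of C6, N7 and the unlabelled nitrogen. C6 now bears four singly bonded atoms: both ring nitrogens, the hydroxyl oxygen and O1. O1 bridges C6 and C3, and the acetyl group sits on it as an ester. N7 now has the methyl group, C6 and the unlabelled nitrogen as neighbours.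

B3LYP-D3(BJ)/def2-SVP, gas phase, for energies, geometries and harmonic frequencies alike; in this class one molecule passes through the saddle point, and both barriers count from the minimum at the reactant end of the path. The zero-point energy is the vibrational energy left at absolute zero; the saddle point's share less the starting point's is added to the electronic barrier. This step's barrier goes from 73.2 kcal/mol in electronic energy to 71.2 kcal/mol with zero-point energy: by -2.0 kcal/mol. 104 steps of the class are counted: their median correction is -1.8 kcal/mol, and four of five run from -3.2 kcal/mol to -0.8 kcal/mol; this step's correction lies inside that range. With 1.8 kcal/mol taken off, the electronic barrier met the barrier with zero-point energy within 1.4 kcal/mol in at least four of five counted steps; the same serves for a further step of the class. On this step the rule predicts 71.4 kcal/mol, the calculation finds 71.2 kcal/mol, 0.2 kcal/mol away, inside the margin.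

How often such an estimate holds was counted on some computed cases of the class; for further cases it may hold less often.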